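In `c1coc([CH:6]=[O:9])n1` the carbonyl carbon C6 carries one hydrogen and an oxazole ring, joined through the ring carbon that lies between the ring oxygen and the ring nitrogen; O9 is the carbonyl oxygen. In `[CH:5]#[N+:4][O-:3]` a chain of three heavy atoms runs from C5, which carries one hydrogen, through N4 to O3; N4 bears the formal positive charge and O3 the formal negative charge. The reaction as drawn ends in `c1coc([C@H:6]2[O:3][N:4]=[CH:5][O:9]2)n1`. As drawn, from left to right, this step is a 1,3-dipolar cycloaddition of a nitrile oxide to a carbonyl group.

Two molecules become one, and no atom is lost. The two ends of the nitrile oxide are C5 and O3, and the two atoms of the carbonyl group are C6 and O9. The connection as drawn pairs them crosswise: C5 is joined to O9, and O3 is joined to C6. Two bonds form, C5-O9 and O3-C6. The bond C5-N4 is drawn as a triple bond in the reactant and as a double bond in the product, and O9-C6 drops to a single bond. The oxazole ring stays attached to C6 through the same ring carbon, and the hydrogens on C5 and C6 stay in place. New in the product is a five-membered ring of C5, N4, O3, C6 and O9, drawn with no formal charges: C5 now bears its hydrogen, O9 and the double bond to N4, and C6 now bears its hydrogen, the oxazole ring, O3 and O9, as a stereocentre drawn in one configuration.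

Counted from the separated molecules; in this class two molecules meet at the saddle point; all at B3LYP-D3(BJ)/def2-SVP in the gas phase, the geometries and harmonic frequencies too. Zero-point energy is what a molecule's vibrations keep at absolute zero; a barrier takes in its change from starting point to saddle point. 12.4 kcal/mol in electronic energy, 13.8 kcal/mol with zero-point energy: a correction of +1.4 kcal/mol. Over 47 counted reactions of the class: a median of +1.0 kcal/mol, +0.7 kcal/mol to +1.7 kcal/mol for four in five. Among these reactions a correction of +1.0 kcal/mol brought the electronic barrier to the one with zero-point energy, within a margin of 0.7 kcal/mol, in at least four cases in five. This reaction's own sum, 13.4 kcal/mol, misses the computed 13.8 kcal/mol by 0.4 kcal/mol: inside the margin.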